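Start with what sits where in the reaction as drawn: `C[C:5]#[N+:7][CH2-:6].C[C:9]#[C:3]C1OCCO1>>C[C:5]1=[N:7][CH2:6][C:3](C2OCCO2)=[C:9]1C`. On the left partner, C5 carries a plain methyl group and a triple bond to N7, the atom with the formal positive charge. N7 is also joined to C6, a bare methylene end with the formal negative charge. On the alkyne, C9 carries a methyl group and C3 carries a cyclic acetal. That acetal is a five-membered ring with two oxygen atoms. The new bond C5-C9 joins the two methyl-bearing carbons, and the new bond C6-C3 joins the methylene end to the acetal-bearing carbon. The product is a cyclic imine built on a new five-membered ring that holds one nitrogen.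

As drawn, from left to right, this step is a 1,3-dipolar cycloaddition of a nitrile ylide to an alkyne.

The forecaster reasoned that the ylide should be the reactive partner, high in energy and strongly nucleophilic at C6. It judged that neither group on the alkyne would withdraw electrons (a mistake, since the acetal does so weakly by induction), so any speed should come from the dipole. The forecaster thought the barrier should be low. Some bending of the dipole and the alkyne would add to it, and bringing the two methyl groups near each other would add a bit more. The forecaster reasoned that two sigma bonds should replace two pi bonds, and that a high-energy dipole should give up its energy on becoming a cyclic imine.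

So what does it cost to climb from the complex to the saddle point? For what follows, unless something else is named, an energy here is an electronic energy at ωB97M-V/def2-TZVP on geometries from B3LYP-D3(BJ)/def2-SVP in the gas phase and a barrier is counted from the complex of the two partners. The calculation arrives at a barrier of 13.2 kcal/mol in electronic energy above the complex of the two partners at ωB97M-V/def2-TZVP//B3LYP-D3(BJ)/def2-SVP in the gas phase. The blind forecast of 13.0 kcal/mol for the barrier in electronic energy above the complex of the two partners at ωB97M-V/def2-TZVP//B3LYP-D3(BJ)/def2-SVP in the gas phase came out 0.2 kcal/mol too low, which counts as a hit.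

Which figure a chemist quotes depends on which kind of energy is meant. Counting zero-point energy leaves a barrier of 13.0 kcal/mol in electronic energy with zero-point energy above the complex of the two partners at ωB97M-V/def2-TZVP//B3LYP-D3(BJ)/def2-SVP in the gas phase. The enthalpy of activation is the heat that must go in at constant pressure to take the complex up to the saddle point, with zero-point and thermal energy counted in. On that footing the saddle point stands at a barrier of 12.3 kcal/mol in enthalpy above the complex of the two partners at ωB97M-V/def2-TZVP//B3LYP-D3(BJ)/def2-SVP in the gas phase. Free energy comes next, with a barrier of 14.1 kcal/mol in free energy (harmonic, 1 atm) above the complex of the two partners at ωB97M-V/def2-TZVP//B3LYP-D3(BJ)/def2-SVP in the gas phase. The treatment of the low modes gives a barrier of 13.9 kcal/mol in free energy (low modes after Grimme, 1 atm) above the complex of the two partners at ωB97M-V/def2-TZVP//B3LYP-D3(BJ)/def2-SVP in the gas phase. A change of standard state gives a barrier of 14.1 kcal/mol in free energy (harmonic, 1 M) above the complex of the two partners at ωB97M-V/def2-TZVP//B3LYP-D3(BJ)/def2-SVP in the gas phase and a barrier of 13.9 kcal/mol in free energy (low modes after Grimme, 1 M) above the complex of the two partners at ωB97M-V/def2-TZVP//B3LYP-D3(BJ)/def2-SVP in the gas phase.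

Now keep the structures and change the method: on the geometries optimised at B3LYP-D3(BJ)/def2-SVP, the saddle point's and those of the minima on both sides, the barrier in electronic energy above the complex of the two partners in the gas phase comes to 12.8 kcal/mol at B3LYP-D3(BJ)/def2-SVP, 12.4 kcal/mol at M06-2X/6-31G(d), 14.4 kcal/mol at ωB97X-D/6-311+G(d,p) and 13.2 kcal/mol at ωB97M-V/def2-TZVP. Taking the alternatives in turn, with B3LYP-D3(BJ)/def2-SVP as the reference, M06-2X/6-31G(d)//B3LYP-D3(BJ)/def2-SVP moves the barrier, counted from the complex of the two partners, by no more than 0.4 kcal/mol, in electronic energy in the gas phase: the two values count as about the same. Then, with B3LYP-D3(BJ)/def2-SVP as the reference, ωB97X-D/6-311+G(d,p)//B3LYP-D3(BJ)/def2-SVP gives a barrier, counted from the complex of the two partners, that is 1.6 kcal/mol higher, in electronic energy in the gas phase.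

Past the saddle point lies the ring. The step ends with a reaction energy that comes to -92.0 kcal/mol in electronic energy between the minima at the two ends of the path at ωB97M-V/def2-TZVP//B3LYP-D3(BJ)/def2-SVP in the gas phase. Beside it stands a reaction energy that comes to -86.4 kcal/mol in electronic energy between the minima at the two ends of the path at B3LYP-D3(BJ)/def2-SVP in the gas phase. The blind forecast of -67.0 kcal/mol for the reaction energy in electronic energy between the minima at the two ends of the path at ωB97M-V/def2-TZVP//B3LYP-D3(BJ)/def2-SVP in the gas phase came out 25.0 kcal/mol too high.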